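Bonds first, in `N#Cc1ccc([C:2]#[N+:7][CH-:3][C:8](C#N)=[CH2:4])cc1>>N#Cc1ccc([C:2]2=[N:7][CH:3]=[C:8](C#N)[CH2:4]2)cc1`: C2-C4 has to be made, and none has to break. In the reactant, C2 carries the para-cyanophenyl ring and is drawn with a triple bond to N7, which bears the plus charge. C3 bears the minus charge and is joined to C8. C8 carries a cyano group and a double bond to the methylene end, C4. The chain runs C2, N7, C3, C8, C4, so joining its two ends closes a ring. Drawn, the product has a five-membered ring with one nitrogen in it and no formal charges. C2-N7 is drawn triple in the reactant and double in the product. C3-C8 rises to a double bond. C8-C4 drops to a single bond.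

The step drawn here, read from left to right, is a 1,5-electrocyclisation of a C-vinyl nitrile ylide.

The saddle point and the minima on both sides were optimised at B3LYP-D3(BJ)/def2-SVP in the gas phase. Five other levels are single points on those optimised structures. A chemist who plans with such numbers wants plain answers to three questions. How high is the barrier of this ring closure? What does each level give for it? How far does each level stand from the level of the optimisation?

The level is B3LYP-D3(BJ)/def2-SVP in the gas phase, the energies are given in electronic energy and a barrier is counted from the reactant at its lowest located minimum, unless something else is named. The calculation opens with a barrier of 12.8 kcal/mol at B3LYP-D3(BJ)/def2-SVP in the gas phase, in electronic energy, above the reactant at its lowest located minimum. The first single point gives a barrier of 13.9 kcal/mol at B3LYP/def2-SVP//B3LYP-D3(BJ)/def2-SVP in the gas phase, in electronic energy, above the reactant at its lowest located minimum. The second, with a change of basis set, brings a barrier of 11.1 kcal/mol at B3LYP-D3(BJ)/6-31G(d)//B3LYP-D3(BJ)/def2-SVP in the gas phase, in electronic energy, above the reactant at its lowest located minimum. The third computed value is a barrier of 11.2 kcal/mol at PBE0-D3(BJ)/def2-TZVP//B3LYP-D3(BJ)/def2-SVP in the gas phase, in electronic energy, above the reactant at its lowest located minimum. The fourth comes out as a barrier of 9.9 kcal/mol at ωB97X-D/6-311+G(d,p)//B3LYP-D3(BJ)/def2-SVP in the gas phase, in electronic energy, above the reactant at its lowest located minimum. The fifth, with the same functional name and a change of basis set, stands at a barrier of 10.8 kcal/mol at ωB97X-D/def2-TZVP//B3LYP-D3(BJ)/def2-SVP in the gas phase, in electronic energy, above the reactant at its lowest located minimum.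

Now the reaction energies, ring product against open reactant, in the same order. The optimisation level itself has a reaction energy of -45.0 kcal/mol at B3LYP-D3(BJ)/def2-SVP in the gas phase, in electronic energy, between the reactant and the product, each at its lowest located minimum. The first single point brings a reaction energy of -44.0 kcal/mol at B3LYP/def2-SVP//B3LYP-D3(BJ)/def2-SVP in the gas phase, in electronic energy, between the reactant and the product, each at its lowest located minimum. The second comes to a reaction energy of -47.7 kcal/mol at B3LYP-D3(BJ)/6-31G(d)//B3LYP-D3(BJ)/def2-SVP in the gas phase, in electronic energy, between the reactant and the product, each at its lowest located minimum. From the third the calculation has a reaction energy of -51.0 kcal/mol at PBE0-D3(BJ)/def2-TZVP//B3LYP-D3(BJ)/def2-SVP in the gas phase, in electronic energy, between the reactant and the product, each at its lowest located minimum. The fourth stands at a reaction energy of -53.4 kcal/mol at ωB97X-D/6-311+G(d,p)//B3LYP-D3(BJ)/def2-SVP in the gas phase, in electronic energy, between the reactant and the product, each at its lowest located minimum. The fifth reads as a reaction energy of -52.2 kcal/mol at ωB97X-D/def2-TZVP//B3LYP-D3(BJ)/def2-SVP in the gas phase, in electronic energy, between the reactant and the product, each at its lowest located minimum.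

That leaves the distance of each barrier from the starting value, taken level by level in the same order. For the first single point, going from B3LYP-D3(BJ)/def2-SVP to B3LYP/def2-SVP//B3LYP-D3(BJ)/def2-SVP, in electronic energy in the gas phase, raises the barrier, counted from the reactant at its lowest located minimum, by 1.1 kcal/mol. For the second, going from B3LYP-D3(BJ)/def2-SVP to B3LYP-D3(BJ)/6-31G(d)//B3LYP-D3(BJ)/def2-SVP, in electronic energy in the gas phase, lowers the barrier, counted from the reactant at its lowest located minimum, by 1.7 kcal/mol. For the third, going from B3LYP-D3(BJ)/def2-SVP to PBE0-D3(BJ)/def2-TZVP//B3LYP-D3(BJ)/def2-SVP, in electronic energy in the gas phase, lowers the barrier, counted from the reactant at its lowest located minimum, by 1.6 kcal/mol. For the fourth, going from B3LYP-D3(BJ)/def2-SVP to ωB97X-D/6-311+G(d,p)//B3LYP-D3(BJ)/def2-SVP, in electronic energy in the gas phase, lowers the barrier, counted from the reactant at its lowest located minimum, by 2.9 kcal/mol. For the fifth, going from B3LYP-D3(BJ)/def2-SVP to ωB97X-D/def2-TZVP//B3LYP-D3(BJ)/def2-SVP, in electronic energy in the gas phase, lowers the barrier, counted from the reactant at its lowest located minimum, by 2.0 kcal/mol.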